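`[Ru:5]<-1(=[CH:2]c2ccc(F)cc2)([Cl:1])(<-[C]2N(c3c(cc(C)cc3C)C)C=CN2c2c(cc(cc2C)C)C)([Cl:3])<-[CH2:6]=[CH:4]1c1nc(no1)-c1ccc(cc1)OC`

Start with what stands next to the metal, ruthenium, labelled Ru5, in this step: `[Ru:5]<-1(=[CH:2]c2ccc(F)cc2)([Cl:1])(<-[C]2N(c3c(cc(C)cc3C)C)C=CN2c2c(cc(cc2C)C)C)([Cl:3])<-[CH2:6]=[CH:4]1c1nc(no1)-c1ccc(cc1)OC>>[Ru:5]1([Cl:3])([C@H:4](c2nc(-c3ccc(cc3)OC)no2)[CH2:6][C@@H:2]1c1ccc(cc1)F)(<-[C]1N(c2c(C)cc(C)cc2C)C=CN1c1c(C)cc(cc1C)C)[Cl:1]`. The ligands on Ru5 at the start include a dimesityl imidazolylidene carbene and two chloride ligands. Beside these you find the alkylidene carbon C2, which carries a para-fluorophenyl group, and the alkene C4-C6. On C4 sits a five-membered oxadiazole ring with a methoxyphenyl group at its far end, and C6 is the methylene end of the alkene. Arrows in the drawing mark ligand atoms that lend electrons to the metal, and neighbouring carbons with arrows are held side-on as one unit. Which atoms move? As drawn, C2-C6 forms; the side-on hold of the alkene gives way to a bond from C4 to Ru5. What happens here is a cycloaddition of a bound alkene to a ruthenium-carbon double bond. Look at the finish in the drawing and you read a four-membered ring of Ru5, C2, C6 and C4, with the fluorophenyl group on C2 and the oxadiazole ring on C4. The carbene and the chloride ligands remain on Ru5 throughout.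

What does the drawing leave open? How far apart are C2 and C6 at the top? What happens to the old alkene link? Does C6 part from the metal? What do the chloride ligands do? And what does the step cost? Before you answer, note where the figures come from. The origin of both energies and geometries is OrbMol v2, which is a neural network potential; OrbMol v2 aims to copy ωB97M-V/def2-TZVPD, and a small network trained at this level on like steps corrected geometries and energies alike. The complex was computed as a singlet at all three points.

Take the new link first. C2-C6 is 2.04 Å at the top and 1.61 Å at the finish. At the top C4-C6 measures 1.42 Å; it is 1.36 Å at the outset and 1.55 Å at the finish. Now turn to the metal and its ring partners. At the outset Ru5-C2 is 1.84 Å, at the top 1.87 Å, at the finish 1.95 Å. At the top Ru5-C4 is 2.10 Å, at the finish 1.97 Å. And C6? Ru5-C6 is 2.25 Å at the top and 2.22 Å at the finish, and at the end C6 is within reach of Ru5, a contact that is not drawn. The chloride ligands? The angle Cl1-Ru5-Cl3 is 169° at the outset, 170° at the top and 173° at the finish.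

Last, the cost. Barriers are counted from the starting form, in gas-phase electronic energy. The path crosses a saddle point 1.1 kcal/mol above the start. One starting conformer stands behind the barrier. The second minimum sits 2.1 kcal/mol below the first. Opening the ring again means climbing a return barrier of 3.2 kcal/mol. Zero-point energy is left out of the electronic energies. One barrier of the step, forward or back, is near the error of the method.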